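Where does the saddle point catch the hydrogen on its way from silicon to carbon? Let us put the step on the board and read it slowly: `C[O:9][C:3]Cl.C1CC1[SiH3:8]>>C[O:9][C@@H:3](Cl)[SiH2:8]C1CC1`. The step drawn here, read from left to right, is an insertion of a singlet carbene into the Si-H bond of a hydrosilane. Partner A is `C[O:9][C:3]Cl`, which bears C3 and O9, and partner B is `[SiH3:8]C1CC1`, which bears H8 and Si8.

We begin with the atoms and leave the numbers alone for a moment. C3 has two bonds drawn on the left, one to O9 and one to the chlorine atom, and four bonds drawn on the right. O9 carries a methyl group. Si8 carries the cyclopropyl ring and three hydrogens, and H8 is the hydrogen that moves. On the right, Si8 keeps its ring and its two remaining hydrogens. Two bonds form, C3-Si8 and C3-H8, and one breaks, Si8-H8. All three bonds run among the same three atoms, C3, Si8 and H8. So the whole event takes place in one small corner of the drawing.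

What does the geometry look like at the top of the path? The optimised structure has 2.79 Å for C3-Si8 and 1.19 Å for C3-H8 and 1.92 Å for Si8-H8 at the transition state. For reference on the board we write down Si8-H8 at 1.49 Å at the reactant end of the path, along with C3-Si8 at 1.92 Å at the product end of the path and C3-H8 at 1.10 Å.

Lengths alone leave us short of a common yardstick. By bond order is meant the Wiberg bond order in the IAO basis, by charge the IAO charge, at B3LYP-D3(BJ)/def2-SVP. How far has each bond come? We read a C3-Si8 bond order of 0.53 at the transition state, a C3-H8 bond order of 0.69 and an Si8-H8 bond order of 0.24. C3-H8 has made 74% of its change in bond order, and Si8-H8 has made 74% of its change in bond order. At the transition state, C3-H8 and Si8-H8 are about equally far along. For the remaining bond, C3-Si8 has made 61% of its change in bond order at the transition state. And where does this point lie between the two ends? The three forming and breaking bonds have made 70% of their change in bond order on average, and the saddle point is late. Is there any stop along the way? The path has a single stage.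

Which partner gives electrons to which? At this point partner B has given up 0.17 e of charge at the transition state, and partner A has taken up 0.17 e of charge at the transition state. The frontier orbitals bear on the same question, and here the gap from the HOMO of partner A to the LUMO of partner B at B3LYP-D3(BJ)/def2-SVP, 7.7 eV, is larger than the gap from the HOMO of partner B to the LUMO of partner A at B3LYP-D3(BJ)/def2-SVP, 6.4 eV. On the travelling hydrogen itself we find H8 with a charge of -0.14 e at the reactant end of the path and H8 with a charge of 0.10 e at the transition state.

Now the energies. The level is ωB97M-V/def2-TZVP//B3LYP-D3(BJ)/def2-SVP in the gas phase, the energies are given in electronic energy and a barrier is counted from the complex of the two partners, unless something else is named. The climb comes out as a barrier of 25.1 kcal/mol in electronic energy above the complex of the two partners at ωB97M-V/def2-TZVP//B3LYP-D3(BJ)/def2-SVP in the gas phase. What does it cost to bend each partner into shape? Here the electronic distortion energy of partner B at B3LYP-D3(BJ)/def2-SVP in the gas phase, 21.4 kcal/mol, is larger than that of partner A, 4.6 kcal/mol. Written out in full for the separated molecules, the 4.6 kcal/mol of electronic energy to distort partner A, the 21.4 kcal/mol of electronic energy to distort partner B and the electronic interaction energy of -13.8 kcal/mol between them add up to the barrier of 12.2 kcal/mol in electronic energy above the separated molecules at B3LYP-D3(BJ)/def2-SVP in the gas phase. And where does the step end? We arrive at a reaction energy of -56.1 kcal/mol in electronic energy between the minima at the two ends of the path at ωB97M-V/def2-TZVP//B3LYP-D3(BJ)/def2-SVP in the gas phase.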